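The question is how high the barrier of the step `CC(=O)[CH:8]=[N+:9]=[N-:4].c1ccc([C:3]#[CH:1])nc1>>CC(=O)[C@H:8]1[N:9]=[N:4][C:3](c2ccccn2)=[CH:1]1` stands, how long its two forming bonds are at the transition state, and where on the path that transition state lies.

On seeing the structures the forecaster thought that the acetyl group on C8 would withdraw electron density from the dipole and lower both of its frontier orbitals. It reasoned that the pyridyl ring on C3 would be mildly withdrawing and conjugating. The forecaster concluded that both molecules would be somewhat electron poor and that neither frontier interaction would be strongly favoured. It reasoned that the cost of bringing the two molecules together would be paid only in part by the complex, and it expected a barrier in free energy to remain. The forecaster guessed a figure for the barrier from these two arguments.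

For the bonds the forecaster argued that C8 would be the nucleophilic end of the dipole. It reasoned that C1 would be the more accessible and more electrophilic end of the triple bond, and that the pyridyl ring would stabilize developing charge on C3. From this polarization the forecaster inferred one length for C8-C1 and another for N4-C3. The forecaster pictured both bonds as still long against their final values and the alkyne as only beginning to bend. It concluded that the transition state would be central.

Now the calculation, beginning with the structures. As drawn, from left to right, this step is a 1,3-dipolar cycloaddition of a diazo compound to an alkyne. Partner A is `CC(=O)[CH:8]=[N+:9]=[N-:4]`, which bears N4, C8 and N9, and partner B is `[CH:1]#[C:3]c1ccccn1`, which bears C1 and C3. The drawing alone settles the connectivity. In partner A, C8 carries the acetyl group and one hydrogen and is joined to N9, which is joined to the terminal N4. In partner B, C1 is the terminal carbon of the triple bond and C3 carries the pyridine ring at the ring carbon next to the ring nitrogen. Two bonds form, C8-C1 and N4-C3, and they close a ring of five atoms: C8, N9, N4, C3 and C1. In the drawn product C8-N9 drops to a single bond and C1-C3 stands as a double bond. C8 keeps its acetyl group and its hydrogen, and C3 keeps the pyridine ring.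

How many stages does the path have? The path has a single stage, and its saddle point has a single imaginary frequency of 485i cm-1.

With the structures fixed, the energies come next. Unless something else is named, an energy here is a free energy (harmonic, 1 M) at ωB97M-V/def2-TZVP on geometries from B3LYP-D3(BJ)/def2-SVP in the gas phase and a barrier is counted from the complex of the two partners. The step comes with a -35.9 kcal/mol reaction energy between the minima at the two ends of the path, in free energy (harmonic, 1 M) at ωB97M-V/def2-TZVP//B3LYP-D3(BJ)/def2-SVP in the gas phase. What does it cost to reach the saddle point? Distortion of the two partners is one part of the climb. The electronic distortion energy of partner B at B3LYP-D3(BJ)/def2-SVP in the gas phase, 9.1 kcal/mol, is smaller than that of partner A, 20.1 kcal/mol. Beside these stands an electronic interaction energy of -16.4 kcal/mol between the two distorted partners at the transition state at B3LYP-D3(BJ)/def2-SVP in the gas phase. Now the free-energy barrier itself. Keeping the structures of the saddle point and of the minima on both sides as B3LYP-D3(BJ)/def2-SVP gave them, the barrier in free energy (harmonic, 1 M) above the complex of the two partners in the gas phase is 24.1 kcal/mol at B3LYP-D3(BJ)/def2-SVP, 22.5 kcal/mol at B3LYP-D3(BJ)/6-31G(d), 25.2 kcal/mol at M06-2X/6-31G(d), 26.2 kcal/mol at ωB97X-D/def2-SVP and 25.3 kcal/mol at ωB97M-V/def2-TZVP. The blind forecast of 24.0 kcal/mol for the barrier in free energy (harmonic, 1 M) above the complex of the two partners at ωB97M-V/def2-TZVP//B3LYP-D3(BJ)/def2-SVP in the gas phase turned out 1.3 kcal/mol too low, which counts as a hit.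

Next comes the geometry of the saddle point. The optimised structure has a C8-C1 distance of 2.11 Å at the transition state. On this carbon-carbon contact, the forecast of 2.25 Å for C8-C1 turned out 0.14 Å too long, which counts as a hit. For comparison, the path ends with a C8-C1 distance of 1.49 Å at the product end of the path. The nitrogen-carbon contact shows an N4-C3 distance of 2.38 Å at the transition state. The forecast of 2.55 Å for N4-C3 turned out 0.17 Å too long. The path closes it at an N4-C3 distance of 1.44 Å at the product end of the path. The motion across the saddle point divides between the two contacts: C8-C1 makes up 68% of the stretching of the two forming bonds in the imaginary mode, and N4-C3 makes up 32% of the stretching of the two forming bonds in the imaginary mode.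

Charge and bond order come last. Charges are IAO charges and bond orders are Wiberg bond orders in the IAO basis, at B3LYP-D3(BJ)/def2-SVP. Charge passes between the molecules: partner A has given up 0.11 e of charge at the transition state, and partner B has taken up 0.11 e of charge at the transition state. How far have the bonds come at the saddle point? The forming bonds show C8-C1 with a bond order of 0.37 at the transition state and N4-C3 with a bond order of 0.23. Among the bonds already present the structure has C8-N9 with a bond order of 1.24, C1-C3 with a bond order of 2.47 and N9-N4 with a bond order of 2.31. Along the path N4-C3 lags behind C8-C1. C8-C1 stands at 36% of its change in bond order at the transition state, and N4-C3 stands at 22% of its change in bond order. The two forming bonds have made 29% of their change in bond order on average. On the position of the saddle point along the path, the blind forecast that the transition state would be central does not hold: this is an early transition state.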